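Two molecules are drawn. The nitrone `c1ccc([N+:3](=[CH2:2])[O-:7])cc1` carries a phenyl group on N3, with O7 on the same nitrogen and the methylene end C2 doubly bonded to it. The alkyne `C[C:1]#[C:4]c1ccoc1` has a methyl group on C1 and a 3-furyl group on C4, and its partner in the pair is `C[C:1]#[C:4]c1ccco1`, with a 2-furyl group on C4. The drawn reaction is `c1ccc([N+:3](=[CH2:2])[O-:7])cc1.C[C:1]#[C:4]c1ccoc1>>C[C:1]1=[C:4](c2ccoc2)[CH2:2][N:3](c2ccccc2)[O:7]1`: C2-C4 forms, O7-C1 forms, and a ring of five atoms closes.

Where does the change sit? It sits on C4, an atom that takes on a new bond. In the 2-furyl member the furan carbon bonded to C4 also carries the ring oxygen. In the 3-furyl member one ring carbon lies between that carbon and the ring oxygen.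

What should that do? The forecaster reasoned that the 2-furyl group would donate strongly into the alkyne through its ring oxygen. It reasoned that the 3-furyl group would be a weaker donor. The forecaster expected the nitrone to act as the nucleophilic partner toward the alkyne. It reasoned that donation would raise the acceptor orbital and slow the reaction. The forecaster concluded that the 3-furyl member would have the lower barrier, and it guessed the size of the gap too.

Now the barriers. The level is ωB97M-V/def2-TZVP//B3LYP-D3(BJ)/def2-SVP in the gas phase, the energies are given in electronic energy and a barrier is counted from the separated molecules, unless something else is named. The blind forecast that the 3-furyl member would have the lower barrier does not hold: the barrier in electronic energy above the separated molecules at ωB97M-V/def2-TZVP//B3LYP-D3(BJ)/def2-SVP in the gas phase for the 2-furyl member, 8.3 kcal/mol, is lower than that for the 3-furyl member, 11.0 kcal/mol. As for the size of the gap, the blind forecast of 1.5 kcal/mol for the gap by which the 3-furyl member would lie below the other, both barriers taken in electronic energy above the separated molecules at ωB97M-V/def2-TZVP//B3LYP-D3(BJ)/def2-SVP in the gas phase, came out 4.2 kcal/mol too large. With the attachment moved on the furan ring, the barrier in electronic energy above the separated molecules at ωB97M-V/def2-TZVP//B3LYP-D3(BJ)/def2-SVP in the gas phase of the 2-furyl member lies 2.7 kcal/mol below that of the 3-furyl member.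

What do the two transition states look like? The bond orders are of Wiberg's kind, in the IAO basis and the charges are IAO charges, at B3LYP-D3(BJ)/def2-SVP. At each of them the reacting atoms form a ring of five atoms. The varied group stands on C4. The bonds to ask about are C2-C4 at that atom and then O7-C1 at the methyl-bearing carbon, along with the charges on the atoms they join. The two members are about the same in the C2-C4 distance, the O7-C1 distance, the charge on C2, the charge on O7, the charge on C4 and the charge on C1, all at the transition state.

How evenly do the two new bonds form? At the transition state of the 2-furyl member, C2-C4 and O7-C1 are about equally far along.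

And where on the path does the saddle point lie? The transition state is early in both members.

Where does the step end? It ends in the ring of five atoms in `CC1=C(c2ccoc2)CN(c2ccccc2)O1` and `CC1=C(c2ccco2)CN(c2ccccc2)O1`. For these two products, the reaction energy in electronic energy between the separate, relaxed molecules of the two sides at ωB97M-V/def2-TZVP//B3LYP-D3(BJ)/def2-SVP in the gas phase for the 3-furyl member, -53.3 kcal/mol, is higher than that for the 2-furyl member, -56.2 kcal/mol.

One question remains: what does the method that supplied the geometries give for the pair? There, the barrier in electronic energy above the separated molecules at B3LYP-D3(BJ)/def2-SVP in the gas phase for the 3-furyl member, 6.6 kcal/mol, is higher than that for the 2-furyl member, 3.3 kcal/mol.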